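How does the step `FC(F)[C:7]#[N+:5][S-:2].CO/[CH:8]=[CH:1]/C=O>>CO[C@H:8]1[C:7](C(F)F)=[N:5][S:2][C@@H:1]1C=O` run, and how high is its barrier?

Take the bonds that have to be made and broken. C7-C8 and S2-C1 are the two new bonds, and neither exists on the left of the arrow. No bond breaks outright: C7-N5 drops to a double bond, and C8-C1 drops to a single bond.

Now look at the partners that carry these atoms. One partner is `FC(F)[C:7]#[N+:5][S-:2]`, a nitrile sulfide. Its reacting chain runs C7, N5, S2, with a triple bond between C7 and N5, a formal positive charge on N5 and a formal negative charge on S2. C7 carries the difluoromethyl group, and S2 is the terminal atom of the chain. The other partner is `CO/[CH:8]=[CH:1]/C=O`, an alkene with a methoxy group on C8 and an aldehyde group on C1.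

Put the two ends of the chain on the two ends of the alkene. C7 meets C8 and S2 meets C1, so a ring closes, and it has five atoms. Walk round it once in the product `CO[C@H:8]1[C:7](C(F)F)=[N:5][S:2][C@@H:1]1C=O`: C8 to C7, C7 to N5 by the double bond, N5 to S2, S2 to C1, and C1 back to C8. As drawn, this product bears no formal charges. The nitrogen-sulfur link is a single bond on both sides of the arrow. The aldehyde group and the methoxy group are also drawn the same on both sides, and the two fluorine atoms stay on their carbon. C8 and C1 each end up with four single bonds, one of them to hydrogen, and both are drawn as stereocentres. All four bond changes belong to the same step.

The question now is how high the barrier of this step is.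

Energies are electronic, at B3LYP-D3(BJ)/def2-SVP; the barrier is counted from the complex of the two partners; each number in a solvent rests on single points at the gas-phase geometries and is set against the gas phase; 0.5 kcal/mol or less counts as about the same. The calculation gives this cycloaddition a barrier of 11.4 kcal/mol in the gas phase. For acetonitrile, the conductor-like model raises the barrier by 0.7 kcal/mol; SMD raises it by 1.1 kcal/mol. For toluene, the conductor-like model raises the barrier by 0.4 kcal/mol; SMD raises it by 1.0 kcal/mol: the first counts as about the same as in the gas phase. In the conductor-like model the barrier comes out about the same in acetonitrile and in toluene: 0.3 kcal/mol apart. Charges are IAO charges. The labelled atoms are C7, N5 and S2 of the chain and C8 and C1 of the alkene; at them C7-C8 and S2-C1 form, C7-N5 drops to a double bond and C8-C1 drops to a single bond. At the transition state the labelled atoms bear 0.11 e more charge, signs aside, than at the reactant end of the path. In every 100 steps computed alike whose labelled atoms bear over 0.10 e more charge, signs aside, at the transition state, acetonitrile in the conductor-like model lowers the barrier in 64, raises it in 15 and leaves it about the same in 21: this step belongs to the 15 with the higher barrier; in SMD acetonitrile raises this step's barrier.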